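How high is the barrier for the step `O(c1cc([C@@H]2N(C(C)=O)N=C(O2)c2[cH:9][cH:6][c:3](c(C)c2)N)cc(OC)c1C(=O)NCCCC)C.[CH3:7]>>[CH3:7][C@@H:6]1[CH:9]C(C2=NN(C(=O)C)[C@H](O2)c2cc(c(c(c2)OC)C(=O)NCCCC)OC)=CC(C)=[C:3]1N`, and how long is C6-C7 at its transition state?

The forecaster pictured a methyl radical attacking an unsubstituted ring carbon next to the amino-bearing C3. It reasoned that the new saturated centre at C6 would spread the unpaired electron over C9, C3 and the ring carbon para to C6. The amino group on C3 should then stabilise the developing radical through its lone pair. The forecaster judged the ring to be electron rich, and it reasoned that the methyl radical would not be strongly electrophilic. That polar effect might slightly offset the benefit. The ring carbon bearing the oxadiazoline-type ring was thought to be a node of the delocalised radical. The forecaster inferred that this conjugation would add little. Neither the ring methyl group nor the amino group should hinder approach to C6. The forecaster concluded that the barrier should lie close to that for methyl addition to a simple benzene ring, perhaps slightly below it. Long-range attraction to the large substrate might lower it slightly too. The forecaster expected an early transition state, so it expected C6-C7 to remain long.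

In kind, the step is an attack of a small carbon radical on a ring carbon of a six-membered aromatic ring.

In the substrate, C6 and C9 each bear one hydrogen, and C3 bears the amino group. In the drawn product, C7 is bonded to C6, and C9 carries the unpaired electron. C9-C6 and C6-C3 each drop to a single bond.

Behind structures and energies stands OrbMol v2, which is a neural network potential. Numbers mean gas-phase electronic energy, measured from the separate molecules.

The calculation finds an 8.0 kcal/mol barrier. The blind guess of 8.0 kcal/mol for the barrier turned out right to the printed digit. Next comes a -17.4 kcal/mol reaction energy, between the separated, relaxed molecules of the two sides. The path began from a single starting conformer.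

Now the geometry around C6. The ring shows C9-C6 of length 1.38 Å at the path's reactant end and C6-C3 at 1.39 Å at the reactant end. Next come C9-C6 at 1.41 Å in the transition structure and C6-C3 at 1.42 Å at the transition state. Then come C9-C6 at 1.50 Å at the product end of the path and C6-C3 at 1.50 Å at the product end, beside a C6-C7 length of 1.55 Å in the path's last minimum.

The length asked about is C6-C7 at 2.18 Å at the transition state. The guess of 2.30 Å for C6-C7 was 0.12 Å too long. The potential approximates ωB97M-V/def2-TZVPD. To match DFT on like steps, the energy of the separated reactants was raised by four tenths of a kcal/mol.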